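`CS[C:9](=[S:8])[O:5][CH2:3][CH2:2]c1cccc(F)c1>>CS[C:9]([SH:8])=[O:5].Fc1cccc([CH:2]=[CH2:3])c1`

`CS[C:9](=[S:8])[O:5][CH2:3][CH2:2]CC#N>>CS[C:9]([SH:8])=[O:5].N#CC[CH:2]=[CH2:3]`

The pair shown is made of two reactions of a single class: from left to right as drawn, a Chugaev elimination each time.

The single change between the two structures lies on C2: a 3-fluorophenyl ring in the 3-fluorophenyl member, a cyanomethyl group in the cyanomethyl member. The left-hand side of each reaction is one molecule, a chain in which C2 is bonded to H2 and to C3, C3 to O5, and O5 to C9, while C9 carries S8 by a double bond and a methylsulfanyl group by a single bond. The right-hand side is two molecules: an alkene that holds C2 and C3, and a second molecule that holds O5, C9, S8 and H2, identical in both reactions. The bond changes are common to both members. The H2-S8 bond forms. The H2-C2 bond and the C3-O5 bond break. C2-C3 rises to a double bond, O5-C9 rises to a double bond, and C9-S8 drops to a single bond. The varied group stands on an atom whose bonds change: on the left-hand side on C2, the carbon bonded to H2, and on the right-hand side on C2 as one end of the alkene. In the 3-fluorophenyl member a ring carbon is bonded to C2, and the fluorine stands further off on the ring. In the cyanomethyl member a methylene carbon is bonded to C2, and the cyano group stands on that methylene carbon.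

In the solvent model no structure is relaxed again: reactants and products stand as optimised in the gas phase; one definition serves both members: right-hand side less left-hand side, taken between the separate, relaxed molecules of the two sides; reaction energies are ranked with their signs, the more negative being the lower, and not ranked at 1.0 kcal/mol or less apart; what is compared throughout is the electronic reaction energy at B3LYP-D3(BJ)/def2-SVP. Taken in the gas phase, the reaction energy is 13.9 kcal/mol in the 3-fluorophenyl member's case and 16.0 kcal/mol in the cyanomethyl member's: a difference of 2.1 kcal/mol, and the 3-fluorophenyl member lies lower. The 3-fluorophenyl member's reaction energy in a conductor-like polarizable continuum model of toluene amounts to 12.9 kcal/mol, the cyanomethyl member's to 15.6 kcal/mol; the difference comes to 2.7 kcal/mol, and the lower value belongs to the 3-fluorophenyl member. On paper, the cyanomethyl member's reaction forwards and the 3-fluorophenyl member's backwards add up to an exchange, whose energy is the cyanomethyl member's reaction energy less the 3-fluorophenyl member's. The step from the gas phase to the conductor-like model of toluene changes the reaction energy of the 3-fluorophenyl member by -1.0 kcal/mol and that of the cyanomethyl member by -0.4 kcal/mol; the difference was +2.1 kcal/mol and becomes +2.7 kcal/mol: a change of 0.6 kcal/mol. For this class the count runs over 75 pairs, which draw on 92 reactions: the median sizes are 0.6 kcal/mol for the shift of a reaction energy and 0.2 kcal/mol for the change of a difference; in eight pairs out of ten the change stays at 0.5 kcal/mol or less; 61 pairs can be ranked in the gas phase, and in the conductor-like model of toluene the ranking is unchanged in 60, reversed in none and lost, as too close, in 1; this pair is part of that count. If a further pair from the class is to be judged, carry the difference in the gas phase over unchanged; eight times out of ten the difference in the conductor-like model of toluene lies within 0.5 kcal/mol of that; the lower member stays the lower in 60 of 61 pairs that can be ranked; for a single reaction energy the median shift is 0.6 kcal/mol, two times the difference's 0.2 kcal/mol or more; the counts compare one setting with the other and give no verdict on the continuum model. Carried over unchanged, this pair's difference would be off by 0.6 kcal/mol, outside the 0.5 kcal/mol allowed; the 3-fluorophenyl member stays the lower member, in the gas phase and in the conductor-like model of toluene.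

How often such an estimate holds was counted on some computed cases of the class; for further cases it may hold less often.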